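What sits on the reacting atoms of `C[C@:7](F)([CH2:8][CH:1]=[CH2:5])[CH:4]=[CH2:9]`? C7 is a quaternary carbon that carries a methyl group, a fluorine, the vinyl group C4-C9 and the allyl chain that begins at C8. C5 and C9 are the two methylene ends of the terminal double bonds.

Which bonds must change to reach `C/[C:7](F)=[CH:4]\[CH2:9][CH2:5][CH:1]=[CH2:8]`? C5-C9 forms and C8-C7 breaks. C1-C8 rises to a double bond and C7-C4 rises to a double bond. C5-C1 drops to a single bond and C4-C9 drops to a single bond. At the saddle point the reacting atoms form a ring of six atoms in a chair shape.

What would one expect for the reaction energy? The forecaster reasoned that the product's double bond at C7 has more substituents than the one it replaces. It reasoned that a relieved quaternary centre should add to that gain. The forecaster thought that fluorine would rather stay on a saturated carbon, so part of the gain was expected to go. The step was expected to release some energy.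

What would one expect for the climb? The forecaster assumed the unsubstituted chair rearrangement as its starting value. It reasoned that two substituents on C7 should weaken the breaking bond. The forecaster thought that methyl and the fluorine lone pairs would stabilise the character developing at C7. The barrier was expected to lie below that of the parent.

A convention comes in with the energies: the level is ωB97M-V/def2-TZVP//B3LYP-D3(BJ)/def2-SVP in the gas phase and the energies are given in electronic energy, unless something else is named; a barrier is counted from the reactant at its lowest located minimum. For the climb to the chair saddle point the calculation finds a barrier of 39.9 kcal/mol in electronic energy above the reactant at its lowest located minimum at ωB97M-V/def2-TZVP//B3LYP-D3(BJ)/def2-SVP in the gas phase. The blind forecast of 30.0 kcal/mol for the barrier in electronic energy above the reactant at its lowest located minimum at ωB97M-V/def2-TZVP//B3LYP-D3(BJ)/def2-SVP in the gas phase came out 9.9 kcal/mol too low. Across the two sides stands a 0.4 kcal/mol reaction energy in electronic energy between the separate, relaxed molecules of the two sides at ωB97M-V/def2-TZVP//B3LYP-D3(BJ)/def2-SVP in the gas phase. On that quantity, the blind forecast of -4.0 kcal/mol for the reaction energy in electronic energy between the separate, relaxed molecules of the two sides at ωB97M-V/def2-TZVP//B3LYP-D3(BJ)/def2-SVP in the gas phase came out 4.4 kcal/mol too low.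

How does the same saddle point read in other kinds of energy? With the vibrational ground level included, it is a barrier of 39.4 kcal/mol in electronic energy with zero-point energy above the reactant at its lowest located minimum at ωB97M-V/def2-TZVP//B3LYP-D3(BJ)/def2-SVP in the gas phase. Next comes a barrier of 38.7 kcal/mol in enthalpy above the reactant at its lowest located minimum at ωB97M-V/def2-TZVP//B3LYP-D3(BJ)/def2-SVP in the gas phase. The harmonic treatment yields a barrier of 40.8 kcal/mol in free energy (harmonic, 1 atm) above the reactant at its lowest located minimum at ωB97M-V/def2-TZVP//B3LYP-D3(BJ)/def2-SVP in the gas phase. Treating the soft vibrations differently leaves a barrier of 40.4 kcal/mol in free energy (low modes after Grimme, 1 atm) above the reactant at its lowest located minimum at ωB97M-V/def2-TZVP//B3LYP-D3(BJ)/def2-SVP in the gas phase.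

The standard state of a free energy for dissolved species is a fixed concentration of one mole per litre in place of a fixed gas pressure. Referred to it, the step has a barrier of 40.8 kcal/mol in free energy (harmonic, 1 M) above the reactant at its lowest located minimum at ωB97M-V/def2-TZVP//B3LYP-D3(BJ)/def2-SVP in the gas phase.

What do other levels make of the same geometries? Side by side, on the geometries optimised at B3LYP-D3(BJ)/def2-SVP, the saddle point's and those of the minima on both sides, the barrier in electronic energy above the reactant at its lowest located minimum in the gas phase comes to 33.5 kcal/mol at B3LYP-D3(BJ)/def2-SVP, 33.8 kcal/mol at PBE0-D3(BJ)/def2-TZVP, 39.3 kcal/mol at ωB97X-D/6-311+G(d,p), 39.2 kcal/mol at ωB97X-D/def2-TZVP and 39.9 kcal/mol at ωB97M-V/def2-TZVP. As shifts, set against B3LYP-D3(BJ)/def2-SVP, PBE0-D3(BJ)/def2-TZVP//B3LYP-D3(BJ)/def2-SVP moves the barrier, counted from the reactant at its lowest located minimum, by 0.3 kcal/mol, which counts as about the same, both in electronic energy in the gas phase. Further, set against B3LYP-D3(BJ)/def2-SVP, ωB97X-D/def2-TZVP//B3LYP-D3(BJ)/def2-SVP raises the barrier, counted from the reactant at its lowest located minimum, by 5.7 kcal/mol, both in electronic energy in the gas phase.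

What does a surrounding medium do? For acetonitrile, going from the gas phase to the SMD (solvation model based on density) continuum model of acetonitrile at B3LYP-D3(BJ)/def2-SVP, in electronic energy, moves the barrier, counted from the reactant at its lowest located minimum, by 0.2 kcal/mol, which counts as about the same. For toluene, going from the gas phase to the SMD (solvation model based on density) continuum model of toluene at B3LYP-D3(BJ)/def2-SVP, in electronic energy, moves the barrier, counted from the reactant at its lowest located minimum, by 0.2 kcal/mol, which counts as about the same.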